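`CC(=O)[CH:2]=[N+:4]=[N-:8].CO/[CH:1]=[CH:7]/C`

The case turns on a ring of five reacting atoms: C1 and C7 of the enol ether, and C2, N4 and N8 of the diazo ketone. In the labelled structures, `CC(=O)[CH:2]=[N+:4]=[N-:8]` carries its acetyl group on C2, which is drawn doubly bonded to N4, and N4 in turn is drawn doubly bonded to the terminal N8. The partner `CO/[CH:1]=[CH:7]/C` has its methoxy group on C1 and a methyl group on C7, with a double bond drawn between these two carbons. The product `CO[C@H:1]1[C@H:2](C(C)=O)[N:4]=[N:8][C@@H:7]1C` is a five-membered ring in which the acetyl, methoxy and methyl groups sit on three neighbouring carbons, and the two nitrogens remain joined by a double bond.

Reading reactants against product, two bonds form: C2-C1 is a new bond between the acetyl-bearing and the methoxy-bearing carbon, and N8-C7 is a new bond between the terminal nitrogen and the methyl-bearing carbon. Within the partners, C2-N4 drops to a single bond and C1-C7 drops to a single bond. The transition state of the calculation has the acetyl carbonyl group s-cis to the reacting C2-N4 double bond.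

Three questions are left open by the drawing. Does the ring close through an intermediate or in a single passage? Where on that passage does the energy maximum lie? And how high is it? The discussion below is limited to what the computed path shows for this one pair of reactants.

Two conventions are needed. For the bonding, bond orders are Wiberg bond orders in the IAO basis. For the energetics, energies are given in electronic energy at B3LYP-D3(BJ)/def2-SVP in the gas phase, unless something else is named, and a barrier is counted from the complex of the two partners.

On the question of an intermediate, the path runs in one stage. The point to inspect next is the top of the profile, where the lengths and bond orders of the two new contacts tell how much of the ring exists there: at 42% of the stretch of the path in which the bonds change the electronic energy at B3LYP-D3(BJ)/def2-SVP in the gas phase is 26.7 kcal/mol above the complex of the two partners, with C2-C1 at 2.26 Å (bond order 0.34), N8-C7 at 2.09 Å (0.41). As for the placement of this maximum, judged by how far the bond changes have come, the transition state is early.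

How do the two new bonds stand against each other along the path? The available markers are the midpoints of their changes. For the carbon-carbon contact, C2-C1 reaches half of its change at 53% of the stretch of the path in which the bonds change; for the nitrogen-carbon contact, N8-C7 reaches half of its change at 47% of that stretch.

The height of the maximum is the quantity a reader will want to carry away, and it has been evaluated twice on the same geometries. The path itself yields a barrier of 26.7 kcal/mol in electronic energy above the complex of the two partners at B3LYP-D3(BJ)/def2-SVP in the gas phase. The single-point evaluation returns a barrier of 30.1 kcal/mol in electronic energy above the complex of the two partners at ωB97M-V/def2-TZVP//B3LYP-D3(BJ)/def2-SVP in the gas phase.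

What remains is the product end of the path, where the matter of interest is how close the two new bonds have come to the lengths of ordinary ring bonds and where the energy stands relative to the starting complex: at 97% of the stretch of the path in which the bonds change the electronic energy at B3LYP-D3(BJ)/def2-SVP in the gas phase is 6.1 kcal/mol below the complex of the two partners, with C2-C1 at 1.66 Å (bond order 0.89), N8-C7 at 1.57 Å (0.93).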